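The bonds to be made and broken are read from the reaction as drawn: `CC(=O)Oc1cccc(-[n:7]2[n:4][c:3](C)[o:1][c:8]2=O)c1>>CC(=O)Oc1cccc([N-:7][N+:4]#[C:3]C)c1.O=[C:8]=[O:1]`. As drawn, from left to right, this step is a loss of carbon dioxide from a 1,3,4-oxadiazol-2(3H)-one to a nitrile imine. Two bonds have to break, C3-O1 and N7-C8, and both belong to the five-membered ring of the reactant. No pair of atoms that stands apart in the reactant becomes bonded in the products, so the bonds made here are extra bonds between atoms already joined. The ring runs from N7 to N4, C3, O1 and C8, and back to N7. N4 is joined to C3 by a double bond and carries no substituent. C3 bears a methyl group and holds the ring oxygen O1. C8 lies between O1 and N7 and carries an exocyclic carbonyl oxygen, so this carbonyl carbon is bonded to one ring oxygen and one ring nitrogen. N7 bears a benzene ring, and that benzene ring carries an acetate ester group, attached through its oxygen, meta to N7. Neither the ester group nor the methyl group takes part in the bond changes as drawn. Cutting C3-O1 and N7-C8 splits the ring into two fragments. O1 and C8 depart with the exocyclic oxygen as carbon dioxide, in which C8-O1 rises to a double bond and C8 bears two doubly bound oxygens. The other fragment is an open chain: C3-N4 is drawn as a triple bond, C3 bears the methyl group and N4, N4 has a formal positive charge, and N7, still bearing its benzene ring, has a formal negative charge. Gas phase, electronic energies, barriers from the reactant at its lowest located minimum; the geometries come from B3LYP-D3(BJ)/def2-SVP. 53.3 kcal/mol at B3LYP-D3(BJ)/def2-SVP, 58.8 kcal/mol at ωB97M-V/def2-TZVP: this step's barrier moves by +5.5 kcal/mol between the two. Eight of ten of the 54 steps of its class computed alike show a move between +5.1 kcal/mol and +6.7 kcal/mol, with a median of +5.6 kcal/mol: this step lies inside that span. What to allow for on a next step of this class computed alike: 1.1 kcal/mol around the barrier at B3LYP-D3(BJ)/def2-SVP with the class's median added, as in eight of ten or more of these steps. For this step the sum is 58.9 kcal/mol and the barrier at ωB97M-V/def2-TZVP 58.8 kcal/mol: 0.1 kcal/mol apart, within the allowance; taken as it is, the barrier at B3LYP-D3(BJ)/def2-SVP misses that at ωB97M-V/def2-TZVP by 5.5 kcal/mol; this step is one of the 54 steps counted.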